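Start with what sits on the reacting atoms in `C[N:5]=[N+:4]=[N-:9].C/[CH:3]=[CH:8]\C1OCCO1>>C[N:5]1[N:4]=[N:9][C@H:3](C)[C@@H:8]1C1OCCO1`. N5 of the azide carries a methyl group. On the alkene, C3 carries a methyl group, and C8 carries a ring made of three carbons and two oxygens. The step drawn here, read from left to right, is a 1,3-dipolar cycloaddition of an azide to an alkene. N5-C8 and N9-C3 are the new bonds, and they close a ring of five atoms. C8-C3 drops to a single bond, and so does N4-N5.

From these structures one would expect the two alkene groups to pull in opposite directions. The forecaster reasoned that they would lift the alkene's filled orbital a little and help the azide's empty orbital to interact with it. It reasoned that they would also get in the way of the approach. The forecaster argued that both groups must end up on the same side of the new ring and that this should cost energy. It concluded that the barrier should lie above that of the unsubstituted parent reaction. For the overall energy, the forecaster reasoned that trading two pi bonds for two sigma bonds should be clearly downhill. It thought that the cis groups and the loss of the alkene's stabilization would reduce that gain.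

Now the height of the climb. Energies are given in electronic energy at ωB97M-V/def2-TZVP//B3LYP-D3(BJ)/def2-SVP in the gas phase and a barrier is counted from the separated molecules, unless something else is named. In the calculation, the step needs an 18.5 kcal/mol barrier at ωB97M-V/def2-TZVP//B3LYP-D3(BJ)/def2-SVP in the gas phase, in electronic energy, above the separated molecules. The blind forecast of 24.0 kcal/mol for the barrier in electronic energy above the separated molecules at ωB97M-V/def2-TZVP//B3LYP-D3(BJ)/def2-SVP in the gas phase turned out 5.5 kcal/mol too high.

The same structures can be put through other methods. With the saddle point and the minima on both sides kept as optimised at B3LYP-D3(BJ)/def2-SVP, the barrier in electronic energy above the separated molecules in the gas phase comes to 11.4 kcal/mol at B3LYP-D3(BJ)/def2-SVP, 11.0 kcal/mol at B3LYP-D3(BJ)/6-31G(d), 21.1 kcal/mol at ωB97X-D/def2-TZVP and 18.5 kcal/mol at ωB97M-V/def2-TZVP. A change of basis set comes next. Going from B3LYP-D3(BJ)/def2-SVP to B3LYP-D3(BJ)/6-31G(d)//B3LYP-D3(BJ)/def2-SVP, in electronic energy in the gas phase, moves the barrier, counted from the separated molecules, by 0.4 kcal/mol: the two values count as about the same. Then comes the change of functional: going from B3LYP-D3(BJ)/def2-SVP to ωB97X-D/def2-TZVP//B3LYP-D3(BJ)/def2-SVP, in electronic energy in the gas phase, raises the barrier, counted from the separated molecules, by 9.7 kcal/mol.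

That leaves where the step leads. The path ends with a reaction energy of -25.7 kcal/mol at B3LYP-D3(BJ)/def2-SVP in the gas phase, in electronic energy, between the minima at the two ends of the path. The calculation finds a reaction energy of -30.9 kcal/mol at ωB97M-V/def2-TZVP//B3LYP-D3(BJ)/def2-SVP in the gas phase, in electronic energy, between the minima at the two ends of the path. The separated molecules come to a reaction energy of -35.5 kcal/mol at ωB97M-V/def2-TZVP//B3LYP-D3(BJ)/def2-SVP in the gas phase, in electronic energy, between the separate, relaxed molecules of the two sides. The blind forecast of -25.0 kcal/mol for the reaction energy in electronic energy between the separate, relaxed molecules of the two sides at ωB97M-V/def2-TZVP//B3LYP-D3(BJ)/def2-SVP in the gas phase turned out 10.5 kcal/mol too high.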